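`Brc1ccc(C[C:5]#[CH:9])cc1.C[BH:7]C`

Look at what sits on the reacting atoms: the alkyne carbon C5 carries a methylene group leading to a benzene ring, and boron B7 carries two methyl groups, in the reaction as drawn, `Brc1ccc(C[C:5]#[CH:9])cc1.C[BH:7]C>>C[B:7](C)/[CH:9]=[CH:5]/Cc1ccc(Br)cc1`. The step drawn here, read from left to right, is a hydroboration of an alkyne by a free monomeric borane, boron and hydrogen adding to one side over four centres. What are the two molecules on the left? One is `[CH:9]#[C:5]Cc1ccc(Br)cc1`, a terminal alkyne: C9 carries one hydrogen, and the ring bears bromine para to the methylene group. The other is `C[BH:7]C`, dimethylborane, whose B7 also carries H7. And what stands on the right? You find one molecule, `C[B:7](C)/[CH:9]=[CH:5]/Cc1ccc(Br)cc1`, an alkenylborane. Which bonds are new? C9-B7 forms and C5-H7 forms. Which bond is gone? B7-H7 breaks, as H7 passes from B7 to C5. C9-C5 is drawn triple on the left and double on the right. What sits at each end of that double bond? C9 carries B7 and its hydrogen, while C5 carries the former H7 and the methylene group. As drawn, B7 stands trans to the methylene group and cis to H7. B7 itself is bonded to C9 and to its two methyl carbons. The comparison is of electronic energies in the gas phase; a reaction energy is the difference between the separate, relaxed molecules of the two sides; one set of geometries, optimised at B3LYP-D3(BJ)/def2-SVP, serves both levels. For this step the calculation gives a reaction energy of -55.5 kcal/mol at B3LYP-D3(BJ)/def2-SVP and of -51.8 kcal/mol at ωB97M-V/def2-TZVP; that is a shift of +3.7 kcal/mol. Among the 155 steps counted for this class, the shift has a median of +3.7 kcal/mol, eight of ten from +2.9 kcal/mol to +4.3 kcal/mol; among those counted, this step lies inside that span. As to a further step of the class, the reaction energy at ωB97M-V/def2-TZVP is estimated as the one at B3LYP-D3(BJ)/def2-SVP plus 3.7 kcal/mol, with a margin of 0.8 kcal/mol, that span's farthest reach from its median; it is the shift's spread that the margin measures: how near either level comes to the true value is another matter. On this step -55.5 kcal/mol plus 3.7 kcal/mol gives -51.8 kcal/mol, which is the value computed at ωB97M-V/def2-TZVP to the tenth; taken over unchanged, the value at B3LYP-D3(BJ)/def2-SVP would lie 3.7 kcal/mol from the one at ωB97M-V/def2-TZVP.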